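`C/[CH:10]=[CH:5]\CC#N.N#Cc1cccc([C:6](=[O:9])[O:7][OH:2])c1>>C[C@H:10]1[C@@H:5](CC#N)[O:2]1.N#Cc1cccc([C:6]([OH:9])=[O:7])c1`

`C/[CH:10]=[CH:5]\Br.N#Cc1cccc([C:6](=[O:9])[O:7][OH:2])c1>>C[C@@H:10]1[C@H:5](Br)[O:2]1.N#Cc1cccc([C:6]([OH:9])=[O:7])c1`

Each of the two reactions drawn here, read from left to right, is an epoxidation of an alkene by a peracid (the Prilezhaev reaction).

The single change between the two structures is the group on C5: the cyanomethyl member carries a cyanomethyl group there, a methylene joined to a cyano group, and the bromo member carries a bromine atom. In both members the alkene joins C10 and C5 by a double bond, with a methyl group on C10 and one hydrogen on each of the two alkene carbons. The oxidant is the same molecule in both, a peroxybenzoic acid whose ring bears a cyano group meta to the peracid carbon C6. C6 carries the carbonyl oxygen O9 and also O7, and O7 is joined to O2, which bears the hydrogen H2.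

As drawn, O2 passes from the peracid to the alkene. C10-O2 and C5-O2 form, and C10-C5 drops to a single bond. O2-O7 and O2-H2 break, H2-O9 forms, C6-O9 drops to a single bond, and O7-C6 rises to a double bond.

The varied group stands directly on C5, one of the two alkene carbons that bond to O2. In the cyanomethyl member, the cyano group lies one carbon away from C5; in the bromo member, the bromine is itself bonded to C5.

Each reaction gives an epoxide, a three-membered ring of two carbons and one oxygen, with the methyl group and the varied group as its substituents. The second product in both is a benzoic acid with a cyano group meta to the carboxyl group.

Each structure is optimised at B3LYP-D3(BJ)/def2-SVP, and the harmonic frequencies are computed on it at the same level; either member's barrier starts from the separated molecules; which barrier is the lower is said only for gaps over 1.0 kcal/mol; the barriers are given at B3LYP-D3(BJ)/def2-SVP, in the gas phase, all of them; 298.15 K and 1 atm, ideal gas, are the conditions of the free energies; from two separated molecules a barrier in free energy also counts the free motion that is lost when the two move as one at the saddle point, which the electronic energy leaves out.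

In electronic energy, the cyanomethyl member has a barrier of 9.5 kcal/mol and the bromo member one of 12.5 kcal/mol: the two lie 3.0 kcal/mol apart, and the cyanomethyl member has the lower barrier.

In free energy one finds a barrier of 20.4 kcal/mol for the cyanomethyl member and of 23.6 kcal/mol for the bromo member: the two lie 3.2 kcal/mol apart, and the cyanomethyl member has the lower barrier.

The cyanomethyl member's barrier moves by +10.9 kcal/mol from electronic energy to free energy, the bromo member's by +11.1 kcal/mol; the gap between the two, counted as the bromo member's barrier less the cyanomethyl member's, changes from +3.0 kcal/mol to +3.2 kcal/mol, by 0.2 kcal/mol.

Across 551 counted pairs of 404 reactions in this class, a gap moves by 0.3 kcal/mol in the median where a barrier moves by 10.9 kcal/mol (sizes alone), and by 0.8 kcal/mol or less in eight pairs of ten; the order that is called in electronic energy, in 390 pairs, stands in free energy in 361, is turned round in none and is too close to call in 29; this pair is one of those counted.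

Where a further pair of the class comes in, take the gap in electronic energy as the estimate of the gap in free energy, usually to within 0.8 kcal/mol; against a gap's 0.3 kcal/mol, a barrier's own median move is 10.9 kcal/mol: twice as much or more; none of these numbers says how accurate the harmonic treatment is.

Worked on this pair: a move of 0.2 kcal/mol, within the allowance of 0.8 kcal/mol; the order of the two holds, with the cyanomethyl member the lower in electronic energy as in free energy.

How often such an estimate holds was counted on some computed cases of the class; for further cases it may hold less often.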